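Which bonds have to be made and broken in `C[C:2](=[CH2:3])[C:7](F)=[CH2:8].c1coc(C[CH:5]=[O:1])n1>>C[C:2]1=[C:7](F)[CH2:8][C@H:5](Cc2ncco2)[O:1][CH2:3]1`? Two bonds form, C8-C5 and C3-O1. What gives way on the other side are double bonds: C5-O1 drops to a single bond, C2-C3 drops to a single bond and C8-C7 drops to a single bond, while C7-C2 rises to a double bond. The fluorine stands on C7, the methyl group on C2, and C5 carries the methylene that leads to the oxazole ring. The product holds a new ring of six atoms: C2, C7, C8, C5, O1 and C3. As drawn, from left to right, this step is a hetero-Diels-Alder reaction of a diene with a heterodienophile.

What has to be known before any barrier for this step is trusted? The level it belongs to. The saddle point, endo, with its reacting atoms in a ring of six atoms, and the minima on both sides were optimised at B3LYP-D3(BJ)/def2-SVP, and every other level here is a single point on those geometries. How high is the barrier at the geometry's own level? What does each other level give for the same saddle point? And how far does each number stand from the first?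

Energies are given in electronic energy at B3LYP-D3(BJ)/def2-SVP in the gas phase and a barrier is counted from the separated molecules, unless something else is named. The calculation gives this step a barrier that comes to 16.4 kcal/mol in electronic energy above the separated molecules at B3LYP-D3(BJ)/def2-SVP in the gas phase. Is that number tied to its basis set? With the basis set alone changed, the energies on those geometries bring a barrier that comes to 20.9 kcal/mol in electronic energy above the separated molecules at B3LYP-D3(BJ)/def2-TZVP//B3LYP-D3(BJ)/def2-SVP in the gas phase. What of a different name altogether? The next two levels share one functional, and each of its basis sets has to be asked in turn. The pair opens with a barrier that comes to 18.5 kcal/mol in electronic energy above the separated molecules at M06-2X/6-31G(d)//B3LYP-D3(BJ)/def2-SVP in the gas phase. Its partner brings a barrier that comes to 21.3 kcal/mol in electronic energy above the separated molecules at M06-2X/6-311+G(d,p)//B3LYP-D3(BJ)/def2-SVP in the gas phase. The final level keeps the basis set of the geometry's own level and yields a barrier that comes to 14.0 kcal/mol in electronic energy above the separated molecules at PBE0-D3(BJ)/def2-SVP//B3LYP-D3(BJ)/def2-SVP in the gas phase.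

Does the energy between the two sides depend on the level as well? The starting figure for the step is a reaction energy of -29.7 kcal/mol in electronic energy between the separate, relaxed molecules of the two sides at B3LYP-D3(BJ)/def2-SVP in the gas phase. With the basis set alone changed, the calculation has a reaction energy of -22.3 kcal/mol in electronic energy between the separate, relaxed molecules of the two sides at B3LYP-D3(BJ)/def2-TZVP//B3LYP-D3(BJ)/def2-SVP in the gas phase. The next pair opens with a reaction energy of -35.5 kcal/mol in electronic energy between the separate, relaxed molecules of the two sides at M06-2X/6-31G(d)//B3LYP-D3(BJ)/def2-SVP in the gas phase. Its partner brings a reaction energy of -30.6 kcal/mol in electronic energy between the separate, relaxed molecules of the two sides at M06-2X/6-311+G(d,p)//B3LYP-D3(BJ)/def2-SVP in the gas phase. The final level yields a reaction energy of -38.3 kcal/mol in electronic energy between the separate, relaxed molecules of the two sides at PBE0-D3(BJ)/def2-SVP//B3LYP-D3(BJ)/def2-SVP in the gas phase.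

Now the question left open: how far does each barrier stand from the geometry's own level? The order of levels stays the same. For the basis set alone, in electronic energy in the gas phase, the change from B3LYP-D3(BJ)/def2-SVP to B3LYP-D3(BJ)/def2-TZVP//B3LYP-D3(BJ)/def2-SVP raises the barrier, counted from the separated molecules, by 4.5 kcal/mol. Next, in electronic energy in the gas phase, the change from B3LYP-D3(BJ)/def2-SVP to M06-2X/6-31G(d)//B3LYP-D3(BJ)/def2-SVP raises the barrier, counted from the separated molecules, by 2.1 kcal/mol. For its partner, in electronic energy in the gas phase, the change from B3LYP-D3(BJ)/def2-SVP to M06-2X/6-311+G(d,p)//B3LYP-D3(BJ)/def2-SVP raises the barrier, counted from the separated molecules, by 4.9 kcal/mol. And for the final level, in electronic energy in the gas phase, the change from B3LYP-D3(BJ)/def2-SVP to PBE0-D3(BJ)/def2-SVP//B3LYP-D3(BJ)/def2-SVP lowers the barrier, counted from the separated molecules, by 2.4 kcal/mol.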